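A: In `C[C@@H:3]1[N:4]=[N:9][CH2:1][CH:6]=[C:2]1Br>>C/[CH:3]=[C:2](/Br)[CH:6]=[CH2:1].[N:4]#[N:9]`, the bonds to settle are C3-N4 and C1-N9: both break.

B: And the rest?

A: C3-C2 rises to a double bond, C6-C1 rises to a double bond, C2-C6 drops to a single bond and N9-N4 rises to a triple bond.

B: So the six-membered ring on the left opens, with the methyl group on C3 and the bromine on C2.

A: The step drawn here, read from left to right, is a retro-Diels-Alder loss of dinitrogen from a 3,6-dihydropyridazine to a diene.

B: Where do the structures come from?

A: The saddle point and the minima on both sides were optimised at B3LYP-D3(BJ)/def2-SVP in the gas phase. Every other level is a single point on those geometries.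

B: Two things stay open. How high is the barrier to losing dinitrogen, and how far apart do the levels put it?

A: First the convention: energies are given in electronic energy at B3LYP-D3(BJ)/def2-SVP in the gas phase, unless something else is named, and a barrier is counted from the reactant at its lowest located minimum. The calculation finds a barrier in electronic energy above the reactant at its lowest located minimum at B3LYP-D3(BJ)/def2-SVP in the gas phase that comes to 13.1 kcal/mol.

B: And the next level?

A: On those geometries, the step comes with a barrier in electronic energy above the reactant at its lowest located minimum at B3LYP/def2-SVP//B3LYP-D3(BJ)/def2-SVP in the gas phase that comes to 13.1 kcal/mol.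

B: And B3LYP/6-31G(d), with the other basis set?

A: That saddle point carries a barrier in electronic energy above the reactant at its lowest located minimum at B3LYP/6-31G(d)//B3LYP-D3(BJ)/def2-SVP in the gas phase that comes to 12.2 kcal/mol.

B: Then another functional on that basis set?

A: Here the step has a barrier in electronic energy above the reactant at its lowest located minimum at M06-2X/6-31G(d)//B3LYP-D3(BJ)/def2-SVP in the gas phase that comes to 16.1 kcal/mol.

B: And ωB97X-D/def2-SVP, back on the first basis set?

A: Computed on the same structures, the step shows a barrier in electronic energy above the reactant at its lowest located minimum at ωB97X-D/def2-SVP//B3LYP-D3(BJ)/def2-SVP in the gas phase that comes to 19.2 kcal/mol.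

B: Now the reaction energies, each level again in the same order.

A: The calculation gives a reaction energy in electronic energy between the separate, relaxed molecules of the two sides at B3LYP-D3(BJ)/def2-SVP in the gas phase that comes to -31.2 kcal/mol. Next come a reaction energy in electronic energy between the separate, relaxed molecules of the two sides at B3LYP/def2-SVP//B3LYP-D3(BJ)/def2-SVP in the gas phase that comes to -35.7 kcal/mol and a reaction energy in electronic energy between the separate, relaxed molecules of the two sides at B3LYP/6-31G(d)//B3LYP-D3(BJ)/def2-SVP in the gas phase that comes to -34.1 kcal/mol, then a reaction energy in electronic energy between the separate, relaxed molecules of the two sides at M06-2X/6-31G(d)//B3LYP-D3(BJ)/def2-SVP in the gas phase that comes to -30.8 kcal/mol and a reaction energy in electronic energy between the separate, relaxed molecules of the two sides at ωB97X-D/def2-SVP//B3LYP-D3(BJ)/def2-SVP in the gas phase that comes to -28.6 kcal/mol.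

B: Now each level against the one that optimised the structures. Begin with the dispersion term.

A: At B3LYP-D3(BJ)/def2-SVP, in electronic energy, the D3(BJ) dispersion term moves the barrier, counted from the reactant at its lowest located minimum, by 0.0 kcal/mol, which counts as about the same.

B: Next, B3LYP/6-31G(d).

A: Set against B3LYP-D3(BJ)/def2-SVP, B3LYP/6-31G(d)//B3LYP-D3(BJ)/def2-SVP moves the barrier, counted from the reactant at its lowest located minimum, by 0.9 kcal/mol, which counts as about the same, both in electronic energy in the gas phase.

B: And M06-2X/6-31G(d)?

A: Set against B3LYP-D3(BJ)/def2-SVP, M06-2X/6-31G(d)//B3LYP-D3(BJ)/def2-SVP raises the barrier, counted from the reactant at its lowest located minimum, by 3.0 kcal/mol, both in electronic energy in the gas phase.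

B: Last, ωB97X-D/def2-SVP.

A: Set against B3LYP-D3(BJ)/def2-SVP, ωB97X-D/def2-SVP//B3LYP-D3(BJ)/def2-SVP raises the barrier, counted from the reactant at its lowest located minimum, by 6.1 kcal/mol, both in electronic energy in the gas phase. Outside that comparison, ωB97M-V/def2-TZVP, which benchmarks usually find more accurate, gives this step a reaction energy of -36.1 kcal/mol on the same geometries. ωB97M-V/def2-TZVP also gives this step a barrier of 16.4 kcal/mol, though there it is not clearly the better level.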